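Which bonds have to be made and which broken, named by their atoms, in `C[Si](C)(C)[C:8](=[O:5])[CH:9]=[C:2]=[O:7].FC(F)(F)[CH:1]=[O:6]>>C[Si](C)(C)[C:8]1=[CH:9][C:2](=[O:7])[O:6][C@H:1](C(F)(F)F)[O:5]1`?

The step drawn here, read from left to right, is a [4+2] cycloaddition of an alpha-oxoketene with a carbonyl compound to a 1,3-dioxin-4-one.

Two bonds form: O5-C1 and C2-O6. No bond is lost outright, and every other change is a change of order. C8-C9 rises to a double bond. O5-C8 drops to a single bond, C9-C2 drops to a single bond, and C1-O6 drops to a single bond. C2-O7 is drawn as a double bond on both sides of the arrow.

What does each molecule bring to these atoms? The ketene `C[Si](C)(C)[C:8](=[O:5])[CH:9]=[C:2]=[O:7]` has C2 doubly bonded to both O7 and C9. C9 carries one hydrogen and is joined to C8, a carbonyl carbon whose oxygen is O5. A trimethylsilyl group stands on C8 through its silicon atom. The atoms O5, C8, C9 and C2 make up a chain of four, with an oxygen at one end and the ketene carbon at the other.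

The second molecule, `FC(F)(F)[CH:1]=[O:6]`, is trifluoroacetaldehyde. Its carbonyl carbon C1 bears one hydrogen and the trifluoromethyl group, and its oxygen is O6.

What is new in the product `C[Si](C)(C)[C:8]1=[CH:9][C:2](=[O:7])[O:6][C@H:1](C(F)(F)F)[O:5]1`? It holds a six-membered ring, closed through the two new bonds, with C1 between the ring oxygens O5 and O6. C1 also bears its hydrogen and the trifluoromethyl group, and it is drawn as a stereocentre. C2 is now a carbonyl carbon bonded to O6 in the ring, and C8 bears the trimethylsilyl group on the new ring double bond.

Geometries from B3LYP-D3(BJ)/def2-SVP; on them electronic energies in the gas phase, barriers from the complex of the two partners. The barriers here count from the complex to which the two molecules first bind: at B3LYP/def2-SVP it lies 4.6 kcal/mol below them, and from them the barrier would read -1.5 kcal/mol, a negative number. The depth of the complex is no sharp number here: in a double-zeta basis close partners borrow each other's basis functions, and that lowers both the complex and the transition state by a few kcal/mol against the separated molecules.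

3.1 kcal/mol at B3LYP/def2-SVP, 1.9 kcal/mol at B3LYP-D3(BJ)/def2-SVP: this step's barrier moves by -1.2 kcal/mol between the two. For that change the class's median is -0.7 kcal/mol over 248 steps computed alike; eight of ten lie between -1.7 kcal/mol and +1.4 kcal/mol; this step lies inside that span. A next step of this class computed alike: its barrier at B3LYP/def2-SVP plus the class's median, give or take 2.1 kcal/mol, is what to expect at B3LYP-D3(BJ)/def2-SVP: it held in eight of ten or more of these steps. This step's own sum, 2.4 kcal/mol, misses its barrier at B3LYP-D3(BJ)/def2-SVP by 0.5 kcal/mol: within the allowance; without the median added the miss is 1.2 kcal/mol; this step is one of the 248 steps counted.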